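`[CH2:5]=[N+:4]=[N-:2].FC(F)(F)[C:8]#[N:9]>>FC(F)(F)[C:8]1=[N:9][N:2]=[N:4][CH2:5]1`

`COC(=O)[CH:5]=[N+:4]=[N-:2].FC(F)(F)[C:8]#[N:9]>>COC(=O)[C@@H:5]1[N:4]=[N:2][N:9]=[C:8]1C(F)(F)F`

Each of the two reactions drawn here, read from left to right, is a 1,3-dipolar cycloaddition of a diazo compound to a cyano group.

The two structures differ at one place: where the hydrogen member has a hydrogen on C5, the methoxycarbonyl member has a methoxycarbonyl group, an ester group joined to C5 through its carbonyl carbon. The diazo compound of the hydrogen member is diazomethane, and that of the methoxycarbonyl member is methyl diazoacetate; each holds a chain of C5, N4 and N2, with a formal positive charge on N4 and a formal negative charge on N2. The partner in both is trifluoroacetonitrile, whose cyano carbon C8 bears a trifluoromethyl group and is triply bonded to N9. Two bonds form in both reactions: C5-C8 and N2-N9. No bond breaks as drawn; C5-N4 drops to a single bond and C8-N9 drops to a double bond. The changed group thus sits directly on C5, an atom that gains a bond. Each product is an uncharged five-membered ring of C5, N4, N2, N9 and C8, with the trifluoromethyl group on C8. In the product of the hydrogen member C5 is a methylene carbon; in that of the methoxycarbonyl member it holds one hydrogen and the ester group and is a stereocentre.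

No lower barrier is named where the two lie within 1.0 kcal/mol; the geometries come from the gas phase for both media; the numbers compared are electronic energies at B3LYP-D3(BJ)/def2-SVP; the zero of both barriers is the separated molecules.

In the gas phase the calculation gives 7.3 kcal/mol for the hydrogen member and 12.8 kcal/mol for the methoxycarbonyl member; the gap is 5.5 kcal/mol, and the lower barrier is the hydrogen member's.

In a conductor-like polarizable continuum model of toluene the barrier is 5.7 kcal/mol for the hydrogen member and 12.4 kcal/mol for the methoxycarbonyl member; the gap is 6.7 kcal/mol, and the lower barrier is the hydrogen member's.

The barriers move by -1.6 kcal/mol for the hydrogen member and by -0.4 kcal/mol for the methoxycarbonyl member between the gas phase and the conductor-like model of toluene; taken as the methoxycarbonyl member's barrier less the hydrogen member's, the gap is +5.5 kcal/mol in the gas phase and +6.7 kcal/mol in the conductor-like model of toluene, a move of 1.2 kcal/mol.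

For the 32 pairs counted in this class, which 31 reactions make up, a gap moves by 0.5 kcal/mol in the median where a barrier moves by 0.5 kcal/mol (sizes alone), and by 1.3 kcal/mol or less in eight pairs of ten; among the 23 pairs with a called gap in the gas phase the order is the same in the conductor-like model of toluene for 21, the other way round for none and too close to call for 2; this pair is among those counted.

For a further pair of this class, the gap in the gas phase stands for the gap in the conductor-like model of toluene, give or take 1.3 kcal/mol in eight cases of ten; a barrier by itself moves by 0.5 kcal/mol in the median, no further than a gap (0.5 kcal/mol); these numbers leave aside how near the continuum model comes to the truth.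

This pair's own move of the gap, 1.2 kcal/mol, lies within the 1.3 kcal/mol that covers eight cases of ten; and the order stands: the lower barrier is the hydrogen member's in the gas phase and in the conductor-like model of toluene.

How often such an estimate holds was counted on some computed cases of the class; for further cases it may hold less often.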